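On first sight of the structures the forecaster pictured a closed loop of atoms. The step as drawn is `C[C:2](=[CH2:8])[CH2:5][S@@:1](C)=[N:4]S(=O)(=O)C1CC1>>C[C:2]([CH2:8][N:4](S(=O)(=O)C1CC1)[S:1]C)=[CH2:5]`. As drawn, from left to right, this step is a [2,3] rearrangement of an allyl sulfilimine to an N-allyl sulfenamide. In the reactant, S1 bears a methyl group and an allyl group attached through C5, and S1 is doubly bonded to N4. The nitrogen N4 carries a sulfonyl group with a cyclopropane ring on it, and C2 carries a methyl group. In the same step C8-N4 forms and C5-S1 breaks, while C8-C2 drops to a single bond and C2-C5 rises to a double bond.

The forecaster pictured S1, C5, C2, C8 and N4 as the members of that loop. The forecaster reasoned that the sulfonyl group would pull electron density away from the nitrogen. That nitrogen should then be a poorer nucleophile, and its attack on C8 should be slower. The forecaster concluded that this deactivation would push the barrier up. The forecaster expected a neutral sulfenamide with an ordinary sulfur-nitrogen single bond to release a fair amount of energy. From a clearly exothermic step it inferred an early transition state, one that should look more like the reactant than the product. The bond C5-S1 should then be only moderately stretched, and C8-N4 should still be long.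

Energies come first. The setting, unless another is named: electronic energy, ωB97M-V/def2-TZVP//B3LYP-D3(BJ)/def2-SVP, the gas phase, with a barrier measured from the reactant at its lowest located minimum. For this step, the calculation gives a 27.1 kcal/mol barrier above the reactant at its lowest located minimum, in electronic energy at ωB97M-V/def2-TZVP//B3LYP-D3(BJ)/def2-SVP in the gas phase. The blind forecast of 22.0 kcal/mol for the barrier in electronic energy above the reactant at its lowest located minimum at ωB97M-V/def2-TZVP//B3LYP-D3(BJ)/def2-SVP in the gas phase lies 5.1 kcal/mol under the calculated value. The step closes with a -17.2 kcal/mol reaction energy between the reactant and the product, each at its lowest located minimum, in electronic energy at ωB97M-V/def2-TZVP//B3LYP-D3(BJ)/def2-SVP in the gas phase.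

Geometry is the next question. The new bond is complete with C8-N4 at 1.47 Å at the product end of the path. Against that stands C8-N4 at 2.38 Å at the transition state. The forecast of 2.15 Å for C8-N4 is 0.23 Å shorter than the calculated value. The breaking bond begins with C5-S1 at 1.88 Å at the reactant end of the path. Next on the path comes C5-S1 at 2.45 Å at the transition state. The forecast of 2.35 Å for C5-S1 is 0.10 Å shorter than the calculated value and counts as a hit.

Charges and bond orders describe the electrons of the loop. Charges are IAO charges and bond orders are Wiberg bond orders in the IAO basis, at B3LYP-D3(BJ)/def2-SVP. Sulfur starts with a charge of 0.87 e on S1 at the reactant end of the path and then carries a charge of 0.57 e on S1 at the transition state. Nitrogen starts with a charge of -0.95 e on N4 at the reactant end of the path and then carries a charge of -0.83 e on N4 at the transition state. Within the allyl unit stand a C2-C5 bond order of 1.40 and a C8-C2 bond order of 1.52. The calculation assigns a C8-N4 bond order of 0.26 and a C5-S1 bond order of 0.38.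

The course of the path comes next. The path runs in one stage. The transition state has a single imaginary frequency of 240i cm-1. Of the stretching of the two forming and breaking bonds in the imaginary mode, C8-N4 makes up 63%. Along the path C8-N4 lags behind C5-S1. C8-N4 stands at 26% of its change in bond order at the transition state, and C5-S1 stands at 54% of its change in bond order. On average the two forming and breaking bonds stand at 40% of their change in bond order. The blind forecast that the transition state would be early does not hold: the transition state is central.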